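The question: how high is the barrier of this step, and how does its number depend on the kind of energy and on the zero of the count?

In `C1CC1[C:5]([CH:4]=[CH2:8])=[CH2:3].CCOC(=O)[C:1]#[CH:9]>>CCOC(=O)[C:1]1=[CH:9][CH2:3][C:5](C2CC2)=[CH:4][CH2:8]1`, a cyclopropyl group sits on C5, which is bonded to the methylene end C3 and to C4; C4 carries the second methylene end, C8. An ester group sits on the alkyne carbon C1, and C9 carries one hydrogen. Two bonds form, C8-C1 and C3-C9, and a six-membered ring closes. C4-C5 rises to a double bond. C8-C4 drops to a single bond, and so does C5-C3. C1-C9 is drawn triple on the left and double in the product.

The step drawn here, read from left to right, is a Diels-Alder reaction with an alkyne as the dienophile. Turning an acyl group about its bond to the alkyne carbon can give more than one saddle point, and only one of them is given here, so its barrier is not shown to be the lowest; in a check of twelve reactions of ester and ketone alkynes (b3lyp-d3bj with def2-svp, three starts each, one group turned) two or three were found, the next about as high as the lowest on ten.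

Three questions are open. How high does the saddle point stand above the separated molecules in bare electronic energy? How far does that number move from one kind of energy to the next? What becomes of it when the count starts at the complex of the two partners?

What follows is electronic energy at ωB97M-V/def2-TZVP on geometries from B3LYP-D3(BJ)/def2-SVP in the gas phase, with each barrier counted from the separated molecules, wherever nothing else is named. The step has a 17.8 kcal/mol barrier at ωB97M-V/def2-TZVP//B3LYP-D3(BJ)/def2-SVP in the gas phase, in electronic energy, above the separated molecules.

Zero-point energy is the vibrational energy that a molecule retains even in its lowest state. Next comes an 18.8 kcal/mol barrier at ωB97M-V/def2-TZVP//B3LYP-D3(BJ)/def2-SVP in the gas phase, in electronic energy with zero-point energy, above the separated molecules. The barrier, counted from the separated molecules, moves by 1.0 kcal/mol when electronic energy with zero-point energy takes the place of electronic energy at B3LYP-D3(BJ)/def2-SVP in the gas phase: the two values count as about the same.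

For enthalpy the step has an 18.4 kcal/mol barrier at ωB97M-V/def2-TZVP//B3LYP-D3(BJ)/def2-SVP in the gas phase, in enthalpy, above the separated molecules. The barrier, counted from the separated molecules, moves by 0.6 kcal/mol when enthalpy takes the place of electronic energy at B3LYP-D3(BJ)/def2-SVP in the gas phase: the two values count as about the same.

Free energy is the next kind, and here the step has a 31.3 kcal/mol barrier at ωB97M-V/def2-TZVP//B3LYP-D3(BJ)/def2-SVP in the gas phase, in free energy (harmonic, 1 atm), above the separated molecules. The barrier, counted from the separated molecules, rises by 13.5 kcal/mol when free energy (harmonic, 1 atm) takes the place of electronic energy at B3LYP-D3(BJ)/def2-SVP in the gas phase. With the low modes treated after Grimme, the step has a 32.5 kcal/mol barrier at ωB97M-V/def2-TZVP//B3LYP-D3(BJ)/def2-SVP in the gas phase, in free energy (low modes after Grimme, 1 atm), above the separated molecules. The barrier, counted from the separated molecules, rises by 14.7 kcal/mol when free energy (low modes after Grimme, 1 atm) takes the place of electronic energy at B3LYP-D3(BJ)/def2-SVP in the gas phase.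

The standard state is the remaining term. With the harmonic treatment, the change of standard state brings a 29.4 kcal/mol barrier at ωB97M-V/def2-TZVP//B3LYP-D3(BJ)/def2-SVP in the gas phase, in free energy (harmonic, 1 M), above the separated molecules. With the low modes after Grimme, it brings a 30.6 kcal/mol barrier at ωB97M-V/def2-TZVP//B3LYP-D3(BJ)/def2-SVP in the gas phase, in free energy (low modes after Grimme, 1 M), above the separated molecules.

All of these numbers start from the separated molecules. The two partners also form a complex, and that minimum is a zero of its own. Counted from the complex of the two partners the barrier in electronic energy at B3LYP-D3(BJ)/def2-SVP in the gas phase is 4.5 kcal/mol higher than counted from the separated molecules. The depth of the complex is no sharp number here: in a double-zeta basis close partners borrow each other's basis functions, and that lowers both the complex and the transition state by a few kcal/mol against the separated molecules. The next numbers return to the energies named at the outset. Here the step has a 20.3 kcal/mol barrier at ωB97M-V/def2-TZVP//B3LYP-D3(BJ)/def2-SVP in the gas phase, in electronic energy, above the complex of the two partners. For free energy the same saddle point has a 22.4 kcal/mol barrier at ωB97M-V/def2-TZVP//B3LYP-D3(BJ)/def2-SVP in the gas phase, in free energy (harmonic, 1 atm), above the complex of the two partners. The treatment after Grimme brings a 21.9 kcal/mol barrier at ωB97M-V/def2-TZVP//B3LYP-D3(BJ)/def2-SVP in the gas phase, in free energy (low modes after Grimme, 1 atm), above the complex of the two partners.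

Where does the step lead? The step has a reaction energy of -69.2 kcal/mol at ωB97M-V/def2-TZVP//B3LYP-D3(BJ)/def2-SVP in the gas phase, in electronic energy, between the minima at the two ends of the path. The other calculation gives a reaction energy of -70.1 kcal/mol at B3LYP-D3(BJ)/def2-SVP in the gas phase, in electronic energy, between the minima at the two ends of the path.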